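`CC[C@@:6]1(C2CC2)[CH2:8][C:1](=O)[O:4]1>>CC[C:6](C1CC1)=[CH2:8].O=[C:1]=[O:4]`

`CC[C@@:6]1(c2ccc([N+](=O)[O-])cc2)[CH2:8][C:1](=O)[O:4]1>>CC[C:6](c1ccc([N+](=O)[O-])cc1)=[CH2:8].O=[C:1]=[O:4]`

As drawn, from left to right, either reaction is a loss of carbon dioxide from a beta-lactone ([2+2] cycloreversion to an alkene).

What stays the same in the cyclopropyl member and the 4-nitrophenyl member is the whole reacting core. Each reactant is a four-membered ring of three carbons and one oxygen, closed by an ester linkage. Going round that ring, the quaternary carbon C6 is joined to the ring oxygen O4 and to the methylene carbon C8, and C8 is joined to the carbonyl carbon C1, which closes the ring back to O4. C1 also bears a carbonyl oxygen outside the ring, which carries no label. In both reactions the ring opens at opposite sides: C8-C1 breaks and C6-O4 breaks. Of the ring bonds left, C8-C6 rises to a double bond and O4-C1 rises to a double bond. C6 carries an ethyl group in both members, and it stays on C6.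

The one group that is changed is the other substituent on C6. In the cyclopropyl member it is a cyclopropyl ring, joined to C6 through one ring carbon. In the 4-nitrophenyl member it is a benzene ring joined to C6 through one ring carbon, with a nitro group on the ring carbon opposite that link. In each member the changed group sits directly on C6, a reacting atom that loses its bond to O4. The products are carbon dioxide, built from C1, O4 and the carbonyl oxygen, and an alkene with a methylene end at C8, double-bonded to C6, which holds the ethyl group and the changed group.

No structure is optimised anew for the other kind of energy: geometries and harmonic frequencies are those of B3LYP-D3(BJ)/def2-SVP; the barriers are given at B3LYP-D3(BJ)/def2-SVP, in the gas phase, all of them; a gap is called only where it is larger than 1.0 kcal/mol; either member's barrier starts from the reactant at its lowest located minimum; for the free energies every molecule counts as an ideal gas at 1 atm and 298.15 K.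

The cyclopropyl member's barrier stands at 31.4 kcal/mol and the 4-nitrophenyl member's at 34.3 kcal/mol in electronic energy; the gap is 2.9 kcal/mol, and the lower barrier is the cyclopropyl member's.

The cyclopropyl member comes to a barrier of 28.1 kcal/mol in free energy, the 4-nitrophenyl member to one of 31.6 kcal/mol, a gap of 3.5 kcal/mol with the cyclopropyl member as the lower.

The cyclopropyl member's barrier moves by -3.3 kcal/mol from electronic energy to free energy, the 4-nitrophenyl member's by -2.7 kcal/mol; the gap between the two, counted as the 4-nitrophenyl member's barrier less the cyclopropyl member's, changes from +2.9 kcal/mol to +3.5 kcal/mol, by 0.6 kcal/mol.

Across 196 counted pairs of 106 reactions in this class, a single barrier moves by a median of 3.1 kcal/mol, the gap of a pair by a median of 0.3 kcal/mol, signs left aside; eight of ten gaps stay within 0.7 kcal/mol; where the gap is called in electronic energy, in 151 pairs, the order holds in free energy in 142, turns in none and is too close to call in 9; the count takes in this pair too.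

As for a further pair of this class, what the gap is in electronic energy serves as the estimate in free energy, and eight of ten stay within 0.7 kcal/mol of that; against a gap's 0.3 kcal/mol, a barrier's own median move is 3.1 kcal/mol: twice as much or more; none of these numbers says how accurate the harmonic treatment is.

This pair's gap moves by 0.6 kcal/mol, within the allowance of 0.7 kcal/mol; and the order stands: the lower barrier is the cyclopropyl member's in electronic energy and in free energy.

How often such an estimate holds was counted on some computed cases of the class; for further cases it may hold less often.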